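Start with the drawing. The diene `COC/[CH:2]=[CH:6]/[CH:3]=[CH2:8]` is a four-carbon chain running C2, C6, C3, C8, with the double bonds C2-C6 and C3-C8 at its two ends. A methoxymethyl group sits on C2, while C8 is a bare methylene end. The aldehyde `FC(F)[CH:7]=[O:9]` has a difluoromethyl group on its carbonyl carbon C7, and O9 is joined to C7 alone. So each partner brings one reacting end with a group on it, C2 and C7, and one end with none, C8 and O9.

The fork comes from how these ends meet. On the ortho paths C2 pairs with C7 and C8 pairs with O9, as drawn for the exo ortho path in `COC/[CH:2]=[CH:6]/[CH:3]=[CH2:8].FC(F)[CH:7]=[O:9]>>COC[C@H:2]1[CH:6]=[CH:3][CH2:8][O:9][C@@H:7]1C(F)F`. There C2-C7 forms and C8-O9 forms, and the two carbons that carry groups end up bonded to each other. On the meta paths the pairing is swapped, as drawn for the exo meta path in `COC/[CH:2]=[CH:6]/[CH:3]=[CH2:8].FC(F)[CH:7]=[O:9]>>COC[C@H:2]1[CH:6]=[CH:3][CH2:8][C@H:7](C(F)F)[O:9]1`. Here C8-C7 forms and C2-O9 forms, and O9 stands between the two carbons that carry groups. Either way two new bonds close a ring of six atoms, C6-C3 rises to a double bond, C2-C6 and C3-C8 drop to single bonds, and C7-O9 drops to a single bond. Each pairing comes in an exo and an endo form, which gives four paths from one pair of starting molecules.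

The forecaster reasoned that the difluoromethyl group would make C7 strongly electrophilic. It reasoned that a weak donor on C2 would push the largest frontier-orbital coefficient to C8. The forecaster expected that the meta pairing would join the electrophilic carbon to the most nucleophilic diene carbon. It thought that the ortho pairing would be electronically poorer, with the two groups on adjacent ring carbons as well. The forecaster expected that both meta paths would lie below both ortho paths. It reasoned that the difluoromethyl group would offer no conjugating orbital to help an endo arrangement. The forecaster expected that the exo path would lie below its endo twin in each pairing.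

Unless something else is named, barriers are counted from the separated molecules and given in electronic energy, in the gas phase, at ωB97M-V/def2-TZVP//B3LYP-D3(BJ)/def2-SVP. The blind forecast that the barriers would rise in the order the exo meta path, the endo meta path, the exo ortho path and the endo ortho path does not hold: in rising order of the barrier in electronic energy above the separated molecules at ωB97M-V/def2-TZVP//B3LYP-D3(BJ)/def2-SVP in the gas phase: the endo meta path, 15.0 kcal/mol, and the exo meta path, 15.4 kcal/mol, about the same; the endo ortho path, 19.5 kcal/mol; the exo ortho path, 20.7 kcal/mol.

Next come the four transition states. On each of them the reacting atoms form a ring of six atoms. The bond orders are of Wiberg's kind, in the IAO basis, at B3LYP-D3(BJ)/def2-SVP.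

Take the exo ortho path, where the bonds to watch are C2-C7 and C8-O9. Its saddle point has C2-C7 at 2.12 Å and C8-O9 at 2.04 Å at the transition state of the exo ortho path. C2-C7 has covered 44% of the way to its product bond order, and C8-O9 has covered 36% of the way to its product bond order. The transition state of the exo ortho path is early.

Changing to endo on the same pairing, the optimised structure has C2-C7 at 2.05 Å and C8-O9 at 2.03 Å at the transition state of the endo ortho path. C2-C7 has covered 46% of the way to its product bond order, and C8-O9 has covered 37% of the way to its product bond order. The transition state of the endo ortho path is central.

The meta pairing hands these roles to C8-C7 and C2-O9. The exo meta saddle point shows C8-C7 at 2.05 Å and C2-O9 at 2.14 Å at the transition state of the exo meta path. C8-C7 has covered 46% of the way to its product bond order, and C2-O9 has covered 29% of the way to its product bond order. In the same structure, at the transition state of the exo meta path, C2-O9 is less advanced than C8-C7. The transition state of the exo meta path is early.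

The endo meta saddle point has C8-C7 at 2.01 Å and C2-O9 at 2.16 Å at the transition state of the endo meta path. C8-C7 has covered 46% of the way to its product bond order, and C2-O9 has covered 28% of the way to its product bond order. Put as a plain comparison, C8-C7 is further along than C2-O9 at the transition state of the endo meta path. The transition state of the endo meta path is early.

Now the barriers side by side. For the two meta paths, the barrier in electronic energy above the separated molecules at ωB97M-V/def2-TZVP//B3LYP-D3(BJ)/def2-SVP in the gas phase of the endo meta path and that of the exo meta path lie 0.4 kcal/mol apart, which counts as about the same. The endo meta path and the exo meta path lie too close to name a winner. Set against the endo meta path, the barrier in electronic energy above the separated molecules at ωB97M-V/def2-TZVP//B3LYP-D3(BJ)/def2-SVP in the gas phase of the endo ortho path lies 4.5 kcal/mol above that of the endo meta path. In the same comparison, the barrier in electronic energy above the separated molecules at ωB97M-V/def2-TZVP//B3LYP-D3(BJ)/def2-SVP in the gas phase of the exo ortho path lies 5.7 kcal/mol above that of the endo meta path.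

Each path ends in its own ring: `COC[C@H]1C=CCO[C@@H]1C(F)F` for exo ortho, `COC[C@@H]1C=CCO[C@@H]1C(F)F` for endo ortho, `COC[C@H]1C=CC[C@H](C(F)F)O1` for exo meta and `COC[C@H]1C=CC[C@@H](C(F)F)O1` for endo meta. Now the products. In rising order of the reaction energy in electronic energy between the separate, relaxed molecules of the two sides at ωB97M-V/def2-TZVP//B3LYP-D3(BJ)/def2-SVP in the gas phase: the exo meta path, -35.2 kcal/mol; the endo meta path, -34.0 kcal/mol, and the exo ortho path, -33.0 kcal/mol, about the same; the endo ortho path, -31.1 kcal/mol.

Does the reaction energy go along with the barrier here?

Among the four paths, in three of the four pairs that differ in both, the lower barrier in electronic energy above the separated molecules at ωB97M-V/def2-TZVP//B3LYP-D3(BJ)/def2-SVP in the gas phase goes with the lower reaction energy between the separate, relaxed molecules of the two sides, in the other one with the higher; in one further pair the barrier differs though the reaction energy does not.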